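Two bonds have to be made in `Brc1ccc([C:6]#[N+:9][S-:1])cc1.C[C:4]#[C:8]Br>>C[c:4]1[s:1][n:9][c:6](-c2ccc(Br)cc2)[c:8]1Br`: C6-C8 and S1-C4. No bond is drawn as breaking, and no atom leaves. C6 carries the bromophenyl ring and is triply bonded to N9, which bears the positive formal charge and is joined to S1, the atom with the negative formal charge. In the second molecule, C4 carries the methyl group, C8 carries a bromine atom, and the two are triply bonded. The ends of the first molecule, C6 and S1, therefore meet the two alkyne carbons: C6 joins C8, and S1 joins C4. The triple bonds C6-N9 and C8-C4 remain as bonds of the new ring. The product has a ring of five atoms, sulfur, nitrogen and three carbons, with the methyl group, the bromine atom and the bromophenyl ring as its substituents.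

The step drawn here, read from left to right, is a 1,3-dipolar cycloaddition of a nitrile sulfide to an alkyne.

The saddle point of this step and the minima on both sides were optimised at B3LYP-D3(BJ)/def2-SVP in the gas phase. At B3LYP/6-31G(d) and at M06-2X/def2-TZVP, the energies are single points on those same structures. How high is the barrier at each of these three levels? How far apart do the levels place it, and what is the reaction energy at each?

Energies are given in electronic energy at B3LYP-D3(BJ)/def2-SVP in the gas phase, unless something else is named, and a barrier is counted from the separated molecules. The optimised saddle point gives a barrier of 9.0 kcal/mol in electronic energy above the separated molecules at B3LYP-D3(BJ)/def2-SVP in the gas phase. The first single point gives a barrier of 18.3 kcal/mol in electronic energy above the separated molecules at B3LYP/6-31G(d)//B3LYP-D3(BJ)/def2-SVP in the gas phase. The second gives a barrier of 15.2 kcal/mol in electronic energy above the separated molecules at M06-2X/def2-TZVP//B3LYP-D3(BJ)/def2-SVP in the gas phase.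

The two ends of the step carry numbers of their own. For the reaction as drawn, the calculation finds a -81.9 kcal/mol reaction energy in electronic energy between the separate, relaxed molecules of the two sides at B3LYP-D3(BJ)/def2-SVP in the gas phase. The first single point returns a -73.3 kcal/mol reaction energy in electronic energy between the separate, relaxed molecules of the two sides at B3LYP/6-31G(d)//B3LYP-D3(BJ)/def2-SVP in the gas phase. From the second comes a -81.8 kcal/mol reaction energy in electronic energy between the separate, relaxed molecules of the two sides at M06-2X/def2-TZVP//B3LYP-D3(BJ)/def2-SVP in the gas phase.

There remain the differences in the barrier, taken in the same order of levels. Set against B3LYP-D3(BJ)/def2-SVP, B3LYP/6-31G(d)//B3LYP-D3(BJ)/def2-SVP raises the barrier, counted from the separated molecules, by 9.3 kcal/mol, both in electronic energy in the gas phase. Set against B3LYP-D3(BJ)/def2-SVP, M06-2X/def2-TZVP//B3LYP-D3(BJ)/def2-SVP raises the barrier, counted from the separated molecules, by 6.2 kcal/mol, both in electronic energy in the gas phase. Outside that comparison, ωB97M-V/def2-TZVP, which benchmarks usually find more accurate, gives this step a barrier of 12.5 kcal/mol and a reaction energy of -89.8 kcal/mol on the same geometries.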